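`C[C:9]([CH3:5])=[CH:3][N-:4][N+:6]#[C:1]c1cccc([N+](=O)[O-])c1`

Question: what barrier do two calculations on one set of geometries give for this step, where does the difference between them stand among the steps of its class, and what carries over to a next step of that class? C1, the nitrile carbon, carries a phenyl ring with a nitro group meta to the point of attachment, and its other neighbour is N6, which bears the formal positive charge. N4, on the far side of N6, bears the formal negative charge and is joined to C3. C3 has one hydrogen and a double bond to C9, and C9 bears two methyl groups, one of which has C5 as its carbon and H5 among its hydrogens. The reaction as drawn is `C[C:9]([CH3:5])=[CH:3][N-:4][N+:6]#[C:1]c1cccc([N+](=O)[O-])c1>>C[C:9](=[CH2:5])/[CH:3]=[N:4]\[N:6]=[CH:1]\c1cccc([N+](=O)[O-])c1`. As drawn, from left to right, this step is a [1,6] shift of hydrogen from a methyl group, cis to the dipole on the far carbon of the vinyl group, to the nitrile carbon of an N-vinyl nitrile imine, giving an azine. This shift is one of two rival steps of this nitrile imine, and this calculation does not show it to beat the other, ring closure to a 4H-pyrazole. The chain from C5 to C1 runs through C9, C3, N4 and N6, six atoms in all. H5-C5 breaks and H5-C1 forms, and C1 now bears a hydrogen beside its aryl ring. C5-C9 rises to a double bond, which makes C5 a methylene end, and C9-C3 drops to a single bond. C3-N4 rises to a double bond and N6-C1 drops to a double bond. N4 and N6 carry no formal charge in the product. Geometries from B3LYP-D3(BJ)/def2-SVP; on them electronic energies in the gas phase, barriers from the reactant at its lowest located minimum. +0.3 kcal/mol: by so much this step's barrier moves from B3LYP-D3(BJ)/def2-SVP, 24.9 kcal/mol, to B3LYP-D3(BJ)/def2-TZVP, 25.2 kcal/mol. The moves of 99 steps computed alike in its class have the median +0.5 kcal/mol; eight of ten moves range from +0.3 kcal/mol to +1.0 kcal/mol: this step lies at the lower edge of that span. The class's median move is small, +0.5 kcal/mol, so it is the allowance that counts; what carries over to a next step computed alike is the barrier at B3LYP-D3(BJ)/def2-SVP plus the class's median, with an allowance of 0.5 kcal/mol, as an estimate of the barrier at B3LYP-D3(BJ)/def2-TZVP: in the class itself that held for eight of ten or more of the steps. By themselves this step's two barriers differ by 0.3 kcal/mol; the sum with the median is 25.4 kcal/mol, 0.2 kcal/mol the distance left: within the allowance. This step is one of the 99 steps counted.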